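How high is the barrier for `C[Si:8](C)(C)[O:2]/[CH:7]=[CH:4]\[CH:3]=[N:5]\C1CC1>>C[Si:8](C)(C)[N:5](C1CC1)/[CH:3]=[CH:4]\[CH:7]=[O:2]`, and what happens to that number when I change the level of theory?

Start with the bonds. N5-Si8 forms and O2-Si8 breaks. In the reactant as drawn, Si8 carries three methyl groups and is bonded to O2, and the chain runs from O2 through C7, C4 and C3 to N5, which also bears a cyclopropyl ring. Along that chain C3-C4 rises to a double bond and C7-O2 rises to a double bond, while N5-C3 drops to a single bond and C4-C7 drops to a single bond. The step drawn here, read from left to right, is a 1,5-shift of a silyl group from oxygen to nitrogen.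

The saddle point and the minima on both sides were optimised at B3LYP-D3(BJ)/def2-SVP in gas phase. Every other level here is a single point on those geometries. So your question splits in parts. How high is the barrier at the level of the geometries? What do the other levels give for this same saddle point? And what energy lies between the two sides?

Energies are given in electronic energy at B3LYP-D3(BJ)/def2-SVP in the gas phase, unless something else is named, and a barrier is counted from the reactant at its lowest located minimum. For the level of the geometries, the calculation finds a barrier in electronic energy above the reactant at its lowest located minimum at B3LYP-D3(BJ)/def2-SVP in the gas phase that comes to 13.9 kcal/mol. Keeping those structures, the first single point yields a barrier in electronic energy above the reactant at its lowest located minimum at B3LYP/def2-SVP//B3LYP-D3(BJ)/def2-SVP in the gas phase that comes to 21.0 kcal/mol. The second brings a barrier in electronic energy above the reactant at its lowest located minimum at B3LYP/6-31G(d)//B3LYP-D3(BJ)/def2-SVP in the gas phase that comes to 21.7 kcal/mol. Three levels remain, taken one basis set after another. The first of them has a barrier in electronic energy above the reactant at its lowest located minimum at ωB97X-D/def2-SVP//B3LYP-D3(BJ)/def2-SVP in the gas phase that comes to 14.1 kcal/mol. Next stands a barrier in electronic energy above the reactant at its lowest located minimum at ωB97X-D/6-311+G(d,p)//B3LYP-D3(BJ)/def2-SVP in the gas phase that comes to 16.3 kcal/mol. The third of these delivers a barrier in electronic energy above the reactant at its lowest located minimum at ωB97X-D/def2-TZVP//B3LYP-D3(BJ)/def2-SVP in the gas phase that comes to 17.7 kcal/mol.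

Now the two sides of the step, in the same order of levels. The reactant and the product are separated by a reaction energy of 1.9 kcal/mol in electronic energy between the separate, relaxed molecules of the two sides at B3LYP-D3(BJ)/def2-SVP in the gas phase. The first single point yields a reaction energy of 9.6 kcal/mol in electronic energy between the separate, relaxed molecules of the two sides at B3LYP/def2-SVP//B3LYP-D3(BJ)/def2-SVP in the gas phase. The second brings a reaction energy of 10.9 kcal/mol in electronic energy between the separate, relaxed molecules of the two sides at B3LYP/6-31G(d)//B3LYP-D3(BJ)/def2-SVP in the gas phase. Then comes a reaction energy of 1.0 kcal/mol in electronic energy between the separate, relaxed molecules of the two sides at ωB97X-D/def2-SVP//B3LYP-D3(BJ)/def2-SVP in the gas phase. Next stands a reaction energy of 1.7 kcal/mol in electronic energy between the separate, relaxed molecules of the two sides at ωB97X-D/6-311+G(d,p)//B3LYP-D3(BJ)/def2-SVP in the gas phase. The series closes with a reaction energy of 5.0 kcal/mol in electronic energy between the separate, relaxed molecules of the two sides at ωB97X-D/def2-TZVP//B3LYP-D3(BJ)/def2-SVP in the gas phase.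

How far, then, does each barrier stand from the one at the level of the geometries? For the dispersion term, at B3LYP-D3(BJ)/def2-SVP, in electronic energy, the D3(BJ) dispersion term lowers the barrier, counted from the reactant at its lowest located minimum, by 7.2 kcal/mol. For the second single point, in electronic energy in the gas phase, the change from B3LYP-D3(BJ)/def2-SVP to B3LYP/6-31G(d)//B3LYP-D3(BJ)/def2-SVP raises the barrier, counted from the reactant at its lowest located minimum, by 7.8 kcal/mol. Among the remaining three, in electronic energy in the gas phase, the change from B3LYP-D3(BJ)/def2-SVP to ωB97X-D/def2-SVP//B3LYP-D3(BJ)/def2-SVP moves the barrier, counted from the reactant at its lowest located minimum, by 0.2 kcal/mol, which counts as about the same. With the next basis set, in electronic energy in the gas phase, the change from B3LYP-D3(BJ)/def2-SVP to ωB97X-D/6-311+G(d,p)//B3LYP-D3(BJ)/def2-SVP raises the barrier, counted from the reactant at its lowest located minimum, by 2.5 kcal/mol. And for the final level, in electronic energy in the gas phase, the change from B3LYP-D3(BJ)/def2-SVP to ωB97X-D/def2-TZVP//B3LYP-D3(BJ)/def2-SVP raises the barrier, counted from the reactant at its lowest located minimum, by 3.8 kcal/mol.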